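`c1cc(/[CH:4]=[CH:2]/[O:8][CH2:6][C:1]#[CH:5])ccn1`

Two groups frame the reacting atoms in this molecule: a pyridine ring, bonded through the carbon opposite its nitrogen to C4, and an oxygen, O8, bonded to C2 at the other end of the same carbon-carbon double bond. The reaction as drawn is `c1cc(/[CH:4]=[CH:2]/[O:8][CH2:6][C:1]#[CH:5])ccn1>>c1cc([C@@H:4]([CH:5]=[C:1]=[CH2:6])[CH:2]=[O:8])ccn1`. As drawn, from left to right, this step is a propargyl Claisen-type [3,3]-sigmatropic rearrangement to an allene.

In the reactant, C4 and C2 each carry one hydrogen, and the pyridine ring and O8 stand trans across their double bond, which makes this an enol ether. O8 is also bonded to the methylene carbon C6, which carries two hydrogens. C6 is bonded to C1, the inner carbon of a terminal alkyne, and the outer alkyne carbon, C5, carries one hydrogen. The pyridine nitrogen stands outside the reacting atoms, and the ring is drawn the same on both sides of the arrow.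

Six atoms take part: C4, C2, O8, C6, C1 and C5. At the saddle point they form a ring of six atoms. One new bond forms, C4-C5, joining the carbon that bears the pyridine ring to the alkyne end. One bond breaks, O8-C6, and this separates the oxygen from the propargyl chain. Four further bonds change order: C2-O8 rises to a double bond, C4-C2 drops to a single bond, C6-C1 rises to a double bond, and C1-C5 drops to a double bond.

In the product, C4 now bears four different groups: the pyridine ring, a hydrogen, an aldehyde group made of C2 and O8, and an allene chain running through C5 and C1 to a methylene end at C6. The drawn structure gives this new stereocentre one defined configuration.

Both barriers count from the reactant at its lowest located minimum, at B3LYP-D3(BJ)/def2-SVP in the gas phase, with geometries and harmonic frequencies of that level; in this class one molecule passes through the saddle point. Vibrations keep half a quantum each even at absolute zero: the zero-point energy; its change on the way to the saddle point goes into the barrier. This reaction's barrier: 27.4 kcal/mol in electronic energy, 25.3 kcal/mol with zero-point energy; the correction is -2.1 kcal/mol. 177 reactions of the class are counted: their median correction is -1.8 kcal/mol, and four of five run from -2.0 kcal/mol to -1.1 kcal/mol. Taking 1.8 kcal/mol off the electronic barrier of each of these reactions gave the one with zero-point energy to within 0.7 kcal/mol in at least four cases in five: the margin to keep. Here: 25.6 kcal/mol with the median correction, 25.3 kcal/mol by the calculation: 0.3 kcal/mol apart, inside the margin.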